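`[CH:8]#[N+:3][O-:9].CO/[CH:4]=[CH:6]/C=O>>CO[C@@H:4]1[CH:8]=[N:3][O:9][C@H:6]1C=O`

`[CH:8]#[N+:3][O-:9].O=C/[CH:6]=[CH:4]/c1ccco1>>O=C[C@H:6]1[O:9][N:3]=[CH:8][C@@H:4]1c1ccco1`

One class holds both reactions shown: taken from left to right as drawn, either one is a 1,3-dipolar cycloaddition of a nitrile oxide to an alkene.

The left-hand side of both reactions holds the same molecule, `[CH:8]#[N+:3][O-:9]`, whose carbon C8 carries one hydrogen and is triply bonded to N3, with O9 on N3; the other molecule on that side is in both cases an alkene with the double bond C4-C6 and a formyl group on C6. In the methoxy member this alkene is `CO/[CH:4]=[CH:6]/C=O`, in the 2-furyl member `O=C/[CH:6]=[CH:4]/c1ccco1`. The right-hand side of each reaction is one molecule, `CO[C@@H:4]1[CH:8]=[N:3][O:9][C@H:6]1C=O` for the methoxy member and `O=C[C@H:6]1[O:9][N:3]=[CH:8][C@@H:4]1c1ccco1` for the 2-furyl member, built around a ring of five atoms: C4, C8, N3, O9 and C6. Two bonds form, C8-C4 and O9-C6. C4-C6 drops to a single bond. C8-N3 is drawn triple on the left-hand side and double on the right-hand side, and the formal charges drawn on N3 and O9 are gone. The one group that is changed is the substituent on C4: a methoxy group, joined through its oxygen, in the methoxy member, and a 2-furyl group, joined through a ring carbon, in the 2-furyl member. On both sides of each reaction this group stands on C4, an atom of the new bond C8-C4, and next to C6.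

Lower means more negative or less positive, and a lower member is named only where the two differ by more than 1.0 kcal/mol; at neither level is a structure relaxed again: reactants and products stand as optimised at B3LYP-D3(BJ)/def2-SVP; for both members the reaction energy is taken between the separate, relaxed molecules of the two sides, right-hand side less left-hand side; neither the kind of energy nor the medium changes: each number is an electronic reaction energy in the gas phase.

The methoxy member has a reaction energy of -28.3 kcal/mol at B3LYP-D3(BJ)/def2-SVP, the 2-furyl member one of -30.6 kcal/mol, so that the 2-furyl member lies 2.3 kcal/mol lower.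

At B3LYP-D3(BJ)/def2-TZVP, -24.7 kcal/mol is computed as the reaction energy of the methoxy member, -26.5 kcal/mol as that of the 2-furyl member; the 2-furyl member's reaction energy is the lower of the two, by 1.8 kcal/mol.

On paper, the 2-furyl member's reaction forwards and the methoxy member's backwards add up to an exchange, whose energy is the 2-furyl member's reaction energy less the methoxy member's.

On going from B3LYP-D3(BJ)/def2-SVP to B3LYP-D3(BJ)/def2-TZVP the reaction energy of the methoxy member shifts by +3.6 kcal/mol, the one of the 2-furyl member by +4.1 kcal/mol; that takes the difference from -2.3 kcal/mol to -1.8 kcal/mol: a change of 0.5 kcal/mol.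

For this class the count runs over 935 pairs, which draw on 1,017 reactions: a reaction energy shifts by 4.4 kcal/mol in the median, a difference by 0.5 kcal/mol (sizes only); eight in ten differences change by 0.9 kcal/mol at most; for the 676 pairs that can be ranked at B3LYP-D3(BJ)/def2-SVP, the ranking at B3LYP-D3(BJ)/def2-TZVP is the same in 591, reversed in none and too close to call in 85; the pairs counted for the class include this pair.

For a pair of the class that was not counted, the difference at B3LYP-D3(BJ)/def2-SVP is kept as the estimate at B3LYP-D3(BJ)/def2-TZVP, with 0.9 kcal/mol either way covering eight cases out of ten; the ranking is kept in 591 of 676 ranked pairs; single reaction energies are shifted at least twice as much, 4.4 kcal/mol against 0.5 kcal/mol in the median; what is measured is the change of level, not the error of either level.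

This pair: a change of 0.5 kcal/mol in the difference, within the 0.9 kcal/mol that covers eight pairs in ten; the 2-furyl member stays the lower member, at B3LYP-D3(BJ)/def2-SVP and at B3LYP-D3(BJ)/def2-TZVP.

How often such an estimate holds was counted on some computed cases of the class; for further cases it may hold less often.

On the same geometries the more reliable ωB97M-V/def2-TZVP gives reaction energies of -36.5 kcal/mol for the methoxy member and -40.3 kcal/mol for the 2-furyl member.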